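The bonds to be made stand in the drawing `COC(=O)[N:4]=[N+:9]=[N-:3].C/[CH:6]=[CH:2]/C1CCC1>>COC(=O)[N:4]1[N:9]=[N:3][C@@H:2](C2CCC2)[C@@H:6]1C`: N4-C6 and N3-C2. No bond is drawn as breaking outright. C6-C2 drops to a single bond. N4-N9 drops to a single bond. The product is a ring of five atoms, N4, N9, N3, C2 and C6, with the methoxycarbonyl group on N4, the cyclobutyl group on C2 and the methyl group on C6. As drawn, from left to right, this step is a 1,3-dipolar cycloaddition of an azide to an alkene.

That settles what changes in the drawing. How high is the barrier of this step, and which of its several values is meant when the word is used? What kind of energy does a value belong to, and from which zero is it counted?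

A value needs a convention, and this account starts from one. The setting, unless another is named: electronic energy, ωB97M-V/def2-TZVP//B3LYP-D3(BJ)/def2-SVP, the gas phase, with a barrier measured from the separated molecules. In the calculation, the saddle point lies behind a 20.2 kcal/mol barrier at ωB97M-V/def2-TZVP//B3LYP-D3(BJ)/def2-SVP in the gas phase, in electronic energy, above the separated molecules.

What happens to that value as further terms join the bare electronic energy? Zero-point energy is the vibrational energy that a molecule keeps even in its vibrational ground state. Including it brings a 21.0 kcal/mol barrier at ωB97M-V/def2-TZVP//B3LYP-D3(BJ)/def2-SVP in the gas phase, in electronic energy with zero-point energy, above the separated molecules. Enthalpy comes next, with a 20.6 kcal/mol barrier at ωB97M-V/def2-TZVP//B3LYP-D3(BJ)/def2-SVP in the gas phase, in enthalpy, above the separated molecules.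

And in free energy? The harmonic treatment arrives at a 33.5 kcal/mol barrier at ωB97M-V/def2-TZVP//B3LYP-D3(BJ)/def2-SVP in the gas phase, in free energy (harmonic, 1 atm), above the separated molecules. Handling the low modes after Grimme arrives at a 34.7 kcal/mol barrier at ωB97M-V/def2-TZVP//B3LYP-D3(BJ)/def2-SVP in the gas phase, in free energy (low modes after Grimme, 1 atm), above the separated molecules. A change of standard state brings a 32.8 kcal/mol barrier at ωB97M-V/def2-TZVP//B3LYP-D3(BJ)/def2-SVP in the gas phase, in free energy (low modes after Grimme, 1 M), above the separated molecules. The harmonic counterpart is a 31.6 kcal/mol barrier at ωB97M-V/def2-TZVP//B3LYP-D3(BJ)/def2-SVP in the gas phase, in free energy (harmonic, 1 M), above the separated molecules.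

From where is the barrier counted? Every value so far starts at the separated molecules. The two partners also form a complex, and a count can start there. From that complex the calculation has a 22.8 kcal/mol barrier at ωB97M-V/def2-TZVP//B3LYP-D3(BJ)/def2-SVP in the gas phase, in electronic energy, above the complex of the two partners. The free energy with the Grimme treatment comes with a 24.6 kcal/mol barrier at ωB97M-V/def2-TZVP//B3LYP-D3(BJ)/def2-SVP in the gas phase, in free energy (low modes after Grimme, 1 atm), above the complex of the two partners. How far apart do the two zeros lie? Counted from the complex of the two partners the barrier in electronic energy at B3LYP-D3(BJ)/def2-SVP in the gas phase is 4.8 kcal/mol higher than counted from the separated molecules. One caution: in a basis of this size each partner borrows the other's basis functions once the two are close, which lowers the complex and the transition state by a few kcal/mol against the separated molecules (basis-set superposition).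

Where does the step lead?

The step has a reaction energy of -31.2 kcal/mol at ωB97M-V/def2-TZVP//B3LYP-D3(BJ)/def2-SVP in the gas phase, in electronic energy, between the minima at the two ends of the path.

The step has a reaction energy of -26.7 kcal/mol at B3LYP-D3(BJ)/def2-SVP in the gas phase, in electronic energy, between the minima at the two ends of the path.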